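Student: What changes at each atom when this azine meets this alkene, and what barrier does the step have?

Tutor: Start with the groups on the reacting atoms, as drawn: `C[c:6]1[n:2][n:1][cH:4][n:9][n:11]1.O=C/[CH:8]=[CH:7]/C(F)(F)F>>C[C@@:6]12[N:2]=[N:1][C@@H:4]([N:9]=[N:11]1)[C@@H:8](C=O)[C@@H:7]2C(F)(F)F`. The step drawn here, read from left to right, is a Diels-Alder reaction of an azine with an alkene.

The azine is a six-membered ring of four nitrogen atoms and two carbon atoms. C6 sits between N2 and N11 and carries a methyl group. C4 sits between N1 and N9 and carries a hydrogen. The remaining ring links are the two nitrogen-nitrogen bonds, N2-N1 and N11-N9.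

The alkene is an open chain around the double bond C7-C8. Each of these two carbons carries one hydrogen. C8 also carries an aldehyde group, and C7 carries a trifluoromethyl group.

Now pair the atoms. The methyl-bearing C6 meets the trifluoromethyl-bearing C7, and C4 meets the aldehyde-bearing C8. Two bonds form: C6-C7 and C4-C8. C7-C8 drops to a single bond. In the azine ring, C6-N2, C6-N11, N1-C4 and N9-C4 each drop to a single bond, while N2-N1 and N11-N9 each rise to a double bond. No bond breaks in this step as drawn, and every atom of both molecules is still present in the product.

What is new in the product is its bicyclic frame. C6 and C4 are now the bridgehead carbons, joined by three two-atom bridges: N2-N1, N11-N9 and C7-C8. C6 bears the methyl group, C4 its hydrogen, C7 the trifluoromethyl group and C8 the aldehyde group.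

Geometries from B3LYP-D3(BJ)/def2-SVP; on them electronic energies in the gas phase, barriers from the separated molecules. This step's barrier is 13.6 kcal/mol at B3LYP-D3(BJ)/def2-SVP and 18.0 kcal/mol at ωB97M-V/def2-TZVP: it moves by +4.4 kcal/mol. The class's own record, 221 steps computed alike: a median move of +4.2 kcal/mol, eight of ten from +3.2 kcal/mol to +6.0 kcal/mol: this step lies inside that span. What to allow for on a next step of this class computed alike: 1.8 kcal/mol around the barrier at B3LYP-D3(BJ)/def2-SVP with the class's median added, as in eight of ten or more of these steps. Tried on this step: 17.8 kcal/mol expected, 18.0 kcal/mol found at ωB97M-V/def2-TZVP: off by 0.2 kcal/mol, inside the allowance.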